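`[BH3-:3][NH3+:7].Fc1cccc([CH:2]=[O:1])c1>>[BH2:3][NH2:7].Fc1cccc([CH2:2][OH:1])c1`

`[BH3-:3][NH3+:7].N#Cc1cccc([CH:2]=[O:1])c1>>[BH2:3][NH2:7].N#Cc1cccc([CH2:2][OH:1])c1`

The pair shown is made of two reactions of a single class: each time, from left to right as drawn, a transfer of two hydrogens from an amine borane to a carbonyl group.

Both members have the same amine borane on the left-hand side: B3 and N7 are bonded, B3 carries H3 and two other hydrogens and a formal negative charge, and N7 carries H7 and two other hydrogens and a formal positive charge. Beside it stands an aldehyde on a benzene ring, with C2 doubly bonded to O1 and bearing one hydrogen. The right-hand side of both holds an uncharged boron-nitrogen molecule, with two hydrogens on B3 and two on N7, and a primary alcohol in which C2 carries the former H3 and O1 carries the former H7. The right-hand side has two bonds that the left-hand side lacks, H7-O1 and H3-C2; the bonds H7-N7 and B3-H3 are gone. C2-O1 drops to a single bond.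

The one group that is changed is the aryl group on C2: a 3-fluorophenyl group in the 3-fluorophenyl member, a 3-cyanophenyl group in the 3-cyanophenyl member. On each side this aryl group is bonded through a ring carbon directly to C2, an atom whose bonds change. The fluorine atom of the one and the cyano group of the other stand meta to that ring carbon, further off from C2.

The reaction energies compared are electronic ones, from the single level B3LYP-D3(BJ)/def2-SVP; a difference of 1.0 kcal/mol or less is too close to call; above that, the lower reaction energy is the more negative or less positive one; right-hand side less left-hand side, taken between the separate, relaxed molecules of the two sides: that is either member's reaction energy; the same structures, those optimised in the gas phase, are used in both media.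

For the reaction energy in the gas phase the calculation returns -18.4 kcal/mol for the 3-fluorophenyl member and -19.1 kcal/mol for the 3-cyanophenyl member: a difference of 0.7 kcal/mol, too close to call.

The reaction energies in a conductor-like polarizable continuum model of acetonitrile are -8.0 kcal/mol (the 3-fluorophenyl member) and -9.2 kcal/mol (the 3-cyanophenyl member): a difference of 1.2 kcal/mol, and the 3-cyanophenyl member lies lower.

Subtracting the 3-fluorophenyl member's reaction energy from the 3-cyanophenyl member's gives the energy of a formal exchange: the 3-cyanophenyl member's reaction forwards, the 3-fluorophenyl member's backwards.

As the medium changes, the 3-fluorophenyl member's reaction energy shifts by +10.4 kcal/mol, the 3-cyanophenyl member's by +9.9 kcal/mol; that takes the difference from -0.7 kcal/mol to -1.2 kcal/mol: a change of 0.5 kcal/mol.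

Within the class (271 counted pairs from 249 reactions), signs aside, the median is 10.4 kcal/mol for a reaction energy's shift and 0.6 kcal/mol for a difference's change, and 1.3 kcal/mol bounds the change in eight pairs out of ten; for the 198 pairs that can be ranked in the gas phase, the ranking in the conductor-like model of acetonitrile is the same in 183, reversed in 1 and too close to call in 14; this pair is one of the pairs counted for the class.

If a pair is a new one of this class, take the difference in the conductor-like model of acetonitrile to be its value in the gas phase: within 1.3 kcal/mol of that value eight times out of ten; in 183 of the 198 ranked pairs the lower member stays the same; a difference changes by 0.6 kcal/mol in the median, a reaction energy on its own shifts by 10.4 kcal/mol: at least twice as much; agreement between the two settings is counted; the accuracy of the continuum model is a separate matter.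

For this pair the rule is off by 0.5 kcal/mol, a miss within the 1.3 kcal/mol that covers eight pairs in ten; the call is too close in the gas phase; in the conductor-like model of acetonitrile the lower reaction energy belongs to the 3-cyanophenyl member.

How often such an estimate holds was counted on some computed cases of the class; for further cases it may hold less often.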